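I start at the reactant end, with the reaction as drawn: `C=[CH:3][C:2](N)(N)[CH:8](C)[OH:6]>>C=[CH:3][CH:8](C)[C:2](N)(N)[OH:6]`. I read the left side atom by atom. C2 carries two amino groups, C8 and C3. C3 is the inner carbon of a vinyl group. C8 carries a methyl group, a hydrogen and the hydroxyl oxygen O6. Now the right side. C3 is bonded to C8. O6 is bonded to C2. C2 keeps both amino groups, and C8 keeps its methyl group. C3 keeps its double bond to the terminal methylene carbon. C2 and C8 stay joined on both sides. So the vinyl group and the hydroxyl group swap places across that pair.

I write down what that demands. C8-C3 forms. C2-O6 forms. C2-C3 breaks. C8-O6 breaks. Two bonds form and two break. The atoms involved are C2, C3, C8 and O6. The calculation has them in a ring of four atoms at the transition state.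

Before I follow the path, I fix the terms. Unless something else is named, an energy here is an electronic energy at B3LYP-D3(BJ)/def2-SVP in the gas phase, and a barrier is counted from the minimum at the reactant end of the path. The bond orders are of Wiberg's kind, in the IAO basis.

I look at C2-C3 and C8-O6, the two bonds that break, and at C8-C3 and C2-O6, the two that form. At 1% of the stretch of the path in which the bonds change the electronic energy at B3LYP-D3(BJ)/def2-SVP in the gas phase is 30.9 kcal/mol above the minimum at the reactant end of the path, with C8-C3 at 2.48 Å (bond order 0.01), C2-O6 at 2.45 Å (0.03), C2-C3 at 1.85 Å (0.82), C8-O6 at 1.45 Å (0.94).

Where does the transition state lie? The transition state lies at 38% of the stretch of the path in which the bonds change. How high does it stand? The climb to it comes out as a barrier of 92.6 kcal/mol in electronic energy above the minimum at the reactant end of the path at B3LYP-D3(BJ)/def2-SVP in the gas phase. Beside it stands a barrier of 94.7 kcal/mol in electronic energy above the minimum at the reactant end of the path at ωB97M-V/def2-TZVP//B3LYP-D3(BJ)/def2-SVP in the gas phase.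

How far have the bonds come at that saddle point, by bond order? The four forming and breaking bonds have made 47% of their change in bond order at the transition state, on average: by that measure (under 40% early, over 60% late) it is central; where it lies on the way, in per cent of the stretch, is another measure. Which of the two breaking bonds has come further there? At the transition state, C8-O6 is less advanced than C2-C3. Which of the two new bonds has come further? At the transition state, C8-C3 is further along than C2-O6.

Do the bonds change together or one after the other? Along the path C2-O6 lags behind C2-C3. Along the path C8-O6 changes before C2-O6. Along the path the bonds change in one stage.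

I turn to C8-C3 and C2-O6, the two bonds that form. At 98% of the stretch of the path in which the bonds change the electronic energy at B3LYP-D3(BJ)/def2-SVP in the gas phase is 15.6 kcal/mol above the minimum at the reactant end of the path, with C8-C3 at 1.52 Å (bond order 1.00), C2-O6 at 1.67 Å (0.74), C2-C3 at 2.55 Å (0.00), C8-O6 at 2.39 Å (0.02). The point at 98% of that stretch is not the path's end: its energy stands 19.6 kcal/mol above the minimum at the product end of the path. The step has a reaction energy in electronic energy between the minima at the two ends of the path at B3LYP-D3(BJ)/def2-SVP in the gas phase that comes to -4.0 kcal/mol.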